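`C[c:10]1[n:8][cH:11][cH:3][n:4][n:2]1.C[C:5](C)=[CH2:6]>>C[C@:10]12[N:8]=[CH:11][C@H:3]([N:4]=[N:2]1)[CH2:6][C:5]2(C)C`

`C[c:10]1[n:8][cH:11][cH:3][n:4][n:2]1.CC(=O)N[C:5](C)=[CH2:6]>>CC(=O)N[C@@:5]1(C)[C@:10]2(C)[N:8]=[CH:11][C@@H:3]([N:4]=[N:2]2)[CH2:6]1`

Each of the two reactions drawn here, read from left to right, is a Diels-Alder reaction of an azine with an alkene or allene.

One swap on the alkene separates the two: a methyl group on C5 in the methyl member is an acetamido group, joined through its nitrogen, in the acetamido member. Both members use the same azine, `C[c:10]1[n:8][cH:11][cH:3][n:4][n:2]1`, a six-membered ring of three nitrogens (N2, N4, N8) and three carbons (C3, C10, C11), with a methyl group on C10. The alkene partners are `[CH2:6]=[C:5](C)C` for the methyl member and `[CH2:6]=[C:5](C)NC(C)=O` for the acetamido member. In each, C6 is a bare methylene end, and C5 carries a second methyl group that stays the same across the pair. The swapped group therefore sits directly on a reacting atom, one that gains a bond.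

Same bond changes in both members. C10-C5 and C3-C6 form. C5-C6 drops to a single bond. In the ring, N2-N4 and N8-C11 rise to double bonds, while C10-N2, N4-C3, C10-N8 and C11-C3 drop to single bonds.

The products are `C[C:5]1(C)[CH2:6][C@@H:3]2[CH:11]=[N:8][C@@:10]1(C)[N:2]=[N:4]2` and `CC(=O)N[C@:5]1(C)[CH2:6][C@H:3]2[CH:11]=[N:8][C@:10]1(C)[N:2]=[N:4]2`: bicycles with bridgeheads C10 and C3, linked by three two-atom bridges, N2-N4, N8-C11 and C5-C6.

Electronic energy and the gas phase apply to every barrier here; the geometries come from B3LYP-D3(BJ)/def2-SVP for both levels; both members' barriers are counted from the separated molecules; a gap is called only where it is larger than 1.0 kcal/mol.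

At B3LYP-D3(BJ)/def2-SVP one finds a barrier of 18.7 kcal/mol for the methyl member and of 17.0 kcal/mol for the acetamido member; the gap is 1.7 kcal/mol, and the lower barrier is the acetamido member's.

The methyl member's barrier stands at 23.0 kcal/mol and the acetamido member's at 22.1 kcal/mol at B3LYP-D3(BJ)/def2-TZVP; with 0.9 kcal/mol between the two, the barriers are too close to call.

Set against B3LYP-D3(BJ)/def2-SVP, B3LYP-D3(BJ)/def2-TZVP moves the methyl member's barrier by +4.3 kcal/mol and the acetamido member's by +5.1 kcal/mol; the gap between the two, counted as the acetamido member's barrier less the methyl member's, changes from -1.7 kcal/mol to -0.9 kcal/mol, by 0.8 kcal/mol.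

Taking the counted pairs of the class together, 406 pairs of 314 reactions, the sizes of the moves have these medians: 4.3 kcal/mol for a barrier, 0.6 kcal/mol for a gap; for eight of ten gaps the move is 1.3 kcal/mol or less; 254 of the pairs have a gap that is called at B3LYP-D3(BJ)/def2-SVP: at B3LYP-D3(BJ)/def2-TZVP the order is kept in 203 of these, turned round in none and too close to call in 51; this pair is one of those counted.

When a further pair of the class is taken up, take the gap at B3LYP-D3(BJ)/def2-SVP as the estimate of the gap at B3LYP-D3(BJ)/def2-TZVP, usually to within 1.3 kcal/mol; a single barrier is another matter: its median move, 4.3 kcal/mol, is at least twice the gap's, 0.6 kcal/mol; what is counted is what the change of level does to a pair's gap, not the error of either level.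

This pair's gap moves by 0.8 kcal/mol, within the allowance of 1.3 kcal/mol; the order of the two is called at B3LYP-D3(BJ)/def2-SVP and too close to call at B3LYP-D3(BJ)/def2-TZVP.

How often such an estimate holds was counted on some computed cases of the class; for further cases it may hold less often.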